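The reaction as drawn is `c1(N)n[c:8](c2[n+](C)cn(CCCCC([O-])=O)c2n1)[O-:5].[CH3:3][Cl:6]>>C(n1c[n+](C)c2c1nc(n[c:8]2[O:5][CH3:3])N)CCCC(=O)[O-].[Cl-:6]`.

The substrate is built from a six-membered ring fused to a five-membered ring. O5 sits on C8 and bears a negative formal charge. C8 is bonded to a ring nitrogen and to a fusion carbon, and that fusion carbon carries the positively charged, methylated ring nitrogen. An amino group stands on the ring carbon between the two nitrogens of the six-membered ring. A chain of four methylene groups ending in a carboxylate stands on the neutral nitrogen of the five-membered ring. In the chloromethane, C3 carries three hydrogens and Cl6. Between the two sides of the equation, O5-C3 forms and C3-Cl6 breaks.

What happens here is a halide displacement at carbon by an aryloxide.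

How high is the barrier at the saddle point of this step? The zero is the separated molecules, with gas-phase electronic energy, unless said otherwise. Structures and energies were taken from a neural network potential, OrbMol v2. In this setting the step has a barrier that comes to 13.9 kcal/mol in electronic energy above the isolated molecules. The barrier belongs to a single initial conformer.

Does that number stay the same when the kind of energy changes? The treatment of low modes after Grimme places the entropy of each vibration between that of a harmonic oscillator and that of a free rotor, the softer the vibration the closer to the rotor, while zero-point energy and enthalpy stay harmonic. With this treatment, free energy (298 K, 1 atm, low modes treated after Grimme) in place of electronic energy raises the barrier measured from the isolated molecules by 11.6 kcal/mol. The step now has a barrier that comes to 25.5 kcal/mol in free energy above the separated molecules.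

One saddle point, then, carries two numbers so far. Does the zero of the count open up further ones? From the two partners' complex the electronic barrier is 8.4 kcal/mol higher than from the isolated molecules. With this second zero, the step has a barrier that comes to 22.3 kcal/mol in electronic energy above the complex of the two partners. The same zero, taken in free energy, gives a barrier that comes to 23.8 kcal/mol in free energy above the complex of the two partners. The potential aims to copy ωB97M-V in def2-TZVPD.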